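Look first at what sits on the atoms that will react. In `C[N+:1](=[CH2:8])[N-:5]C(=O)C(F)(F)F`, the methylene end C8 is double-bonded to N1, and N1 carries a methyl group and the formal positive charge. N5 is bonded to N1, bears the formal negative charge and holds a trifluoroacetyl group. In `Fc1cc(F)cc([C:3]#[CH:2])c1`, the triple bond joins C2, which carries a single hydrogen, to C3, which carries the difluorophenyl ring.

Which atoms can pair up? C8 and N5 are the two ends that must each find an alkyne carbon, and there are two ways to match them. The substituted carbon at carbon path, `C[N+:1](=[CH2:8])[N-:5]C(=O)C(F)(F)F.Fc1cc(F)cc([C:3]#[CH:2])c1>>C[N:1]1[CH2:8][C:3](c2cc(F)cc(F)c2)=[CH:2][N:5]1C(=O)C(F)(F)F`, forms C8-C3 and N5-C2 and gives `C[N:1]1[CH2:8][C:3](c2cc(F)cc(F)c2)=[CH:2][N:5]1C(=O)C(F)(F)F`. The substituted carbon at nitrogen path forms C8-C2 and N5-C3 and gives `C[N:1]1[CH2:8][CH:2]=[C:3](c2cc(F)cc(F)c2)[N:5]1C(=O)C(F)(F)F`. On either path C8-N1 drops to a single bond and the C2-C3 triple bond drops to a double bond.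

What would one expect from these structures? The trifluoroacetyl group should drain electron density from N5 and leave C8 as the electrophilic end of the dipole. The forecaster thought that C2 would carry the largest occupied-orbital coefficient of the alkyne. The forecaster reasoned that the leading bond should therefore join C8 to C2. It reasoned that the ring on C3 could delocalize any charge or spin left on that carbon by a lagging N5-C3 bond. The forecaster argued that the other pairing would offer the lagging carbon no such help. The forecaster expected that the substituted carbon at nitrogen path would have the lower barrier.

Now the barriers. Energies are given in electronic energy at ωB97M-V/def2-TZVP//B3LYP-D3(BJ)/def2-SVP in the gas phase and a barrier is counted from the separated molecules, unless something else is named. The blind forecast that the substituted carbon at nitrogen path would have the lower barrier does not hold: the barrier in electronic energy above the separated molecules at ωB97M-V/def2-TZVP//B3LYP-D3(BJ)/def2-SVP in the gas phase on the substituted carbon at carbon path, 11.0 kcal/mol, and that on the substituted carbon at nitrogen path, 10.7 kcal/mol, are about the same.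

How far have the new bonds come at each saddle point? Bond orders are Wiberg bond orders in the IAO basis, at B3LYP-D3(BJ)/def2-SVP. The optimised structure has C8-C3 at 2.18 Å and N5-C2 at 2.25 Å at the transition state of the substituted carbon at carbon path. C8-C3 has made 33% of its change in bond order, and N5-C2 has made 25% of its change in bond order. The other saddle point shows C8-C2 at 2.00 Å and N5-C3 at 2.88 Å at the transition state of the substituted carbon at nitrogen path. C8-C2 has made 43% of its change in bond order, and N5-C3 has made 9% of its change in bond order.

What do the two barriers come to when set side by side? The barrier in electronic energy above the separated molecules at ωB97M-V/def2-TZVP//B3LYP-D3(BJ)/def2-SVP in the gas phase of the substituted carbon at nitrogen path and that of the substituted carbon at carbon path lie 0.3 kcal/mol apart, which counts as about the same. The substituted carbon at nitrogen path and the substituted carbon at carbon path lie too close to name a winner.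

What sets the two saddle points apart in shape? At the transition state of the substituted carbon at nitrogen path, N5-C3 is less advanced than C8-C2. As for where they stand on their paths, the transition state is early in both paths.

And the two products, measured against the starting molecules? The reaction energy in electronic energy between the separate, relaxed molecules of the two sides at ωB97M-V/def2-TZVP//B3LYP-D3(BJ)/def2-SVP in the gas phase on the substituted carbon at carbon path, -59.0 kcal/mol, and that on the substituted carbon at nitrogen path, -58.6 kcal/mol, are about the same.

A last question: what do the two barriers look like with the method that supplied the geometries? The barrier in electronic energy above the separated molecules at B3LYP-D3(BJ)/def2-SVP in the gas phase on the substituted carbon at carbon path, 7.0 kcal/mol, is higher than that on the substituted carbon at nitrogen path, 2.3 kcal/mol.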